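At the reactant end of the path there are two molecules, `C/N=[N+](\C)[N-]C(=O)C(F)(F)F` and `CC#CCC`, and the step as drawn joins them: `C/[N:8]=[N+:9](\C)[N-:1]C(=O)C(F)(F)F.CC[C:2]#[C:6]C>>CC[C:2]1=[C:6](C)[N:1](C(=O)C(F)(F)F)[N:9](C)[N:8]1C`. As drawn, from left to right, this step is a 1,3-dipolar cycloaddition of an azimine to an alkyne.

As a synthetic chemist I start with the drawing. The first molecule is a chain of three nitrogens, N8, N9 and N1. N8 carries a methyl group and is double-bonded to N9. N9 carries a second methyl group and the formal positive charge. N1 carries the formal negative charge, and it is joined to a carbonyl group that bears a trifluoromethyl group. The second molecule is an alkyne with an ethyl group on C2 and a methyl group on C6.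

Now the right side of the drawing. N8-C2 forms at one end of the nitrogen chain and N1-C6 forms at the other, so two new bonds close a ring of five atoms: C2, C6, N1, N9 and N8. N8-N9 drops to a single bond. C2-C6 is drawn triple on the left and double on the right. The methyl, ethyl and carbonyl groups stay on the atoms that carried them.

The drawing leaves open how high the climb goes and how the energy stands at each place on the path. Two conventions come in here. Unless something else is named, an energy here is an electronic energy at B3LYP-D3(BJ)/def2-SVP in the gas phase, and a barrier is counted from the complex of the two partners. Likewise, the bond orders are of Wiberg's kind, in the IAO basis.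

Look at the two pairs of atoms that end up bonded, N8 with C2 and N1 with C6. 25% into the stretch of the path in which the bonds change, the electronic energy at B3LYP-D3(BJ)/def2-SVP in the gas phase stands at 12.4 kcal/mol above the complex of the two partners; N8-C2 is 2.32 Å long (bond order 0.18), N1-C6 is 2.41 Å long (0.13).

Where does the transition state lie? The transition state comes at 42% of the stretch of the path in which the bonds change. How high does it stand? The calculation gives a 14.6 kcal/mol barrier in electronic energy above the complex of the two partners at B3LYP-D3(BJ)/def2-SVP in the gas phase. Right beside it stands an 18.6 kcal/mol barrier in electronic energy above the complex of the two partners at ωB97M-V/def2-TZVP//B3LYP-D3(BJ)/def2-SVP in the gas phase. How far have the bond changes come there? Judged by how far the bond changes have come, the transition state is early. Along the path the bonds change in one stage.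

Past the transition state, look again at N8-C2 and N1-C6. 73% into the stretch of the path in which the bonds change, the electronic energy at B3LYP-D3(BJ)/def2-SVP in the gas phase stands at 1.8 kcal/mol below the complex of the two partners; N8-C2 is 1.74 Å long (bond order 0.81), N1-C6 is 1.84 Å long (0.68). At 73% of that stretch the path is not yet at its end: the energy there lies 46.2 kcal/mol above the minimum at the product end of the path. The step has a reaction energy in electronic energy between the minima at the two ends of the path at B3LYP-D3(BJ)/def2-SVP in the gas phase that comes to -48.0 kcal/mol.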